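How does this step run, bond by bond, and how high is its barrier: `CC[C:5]#[N+:7][S-:9].Fc1cc(F)cc([C:1]#[N:8])c1>>CC[c:5]1[n:7][s:9][c:1](-c2cc(F)cc(F)c2)[n:8]1`?

Let us read the drawing patiently and leave the numbers for later. Two bonds form, C5-N8 and S9-C1, and none breaks. The bonds C5-N7 and N8-C1 are drawn triple on the left and sit inside a ring on the right. The product holds a five-membered ring. Walking around it, we meet C5, N7, S9, C1 and N8, and then we are back at C5.

As drawn, from left to right, this step is a 1,3-dipolar cycloaddition of a nitrile sulfide to a cyano group.

Partner A is `CC[C:5]#[N+:7][S-:9]`, which bears C5, N7 and S9, and partner B is `[N:8]#[C:1]c1cc(F)cc(F)c1`, which bears C1 and N8.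

Now look at the neighbours of the reacting atoms. C5 bears an ethyl group. C1 bears a phenyl ring with two fluorine atoms. N7 stands between C5 and S9, and N8 is the end of the cyano group.

So the open questions are these. How long are the new bonds at the saddle point? Which of them has come further? How much of each triple bond is still there?

Take the lengths to begin with. The optimised saddle point has C5-N8 at 2.10 Å and S9-C1 at 2.61 Å at the transition state. For comparison, the path ends with a C5-N8 distance of 1.37 Å at the product end of the path and an S9-C1 distance of 1.75 Å.

Lengths alone leave the bonding open, so we turn to bond orders. The bond orders are of Wiberg's kind, in the IAO basis and the charges are IAO charges, at B3LYP-D3(BJ)/def2-SVP. For the new bonds, the structure shows C5-N8 with a bond order of 0.27 at the transition state and S9-C1 with a bond order of 0.26. C5-N8 has made 22% of its change in bond order, and S9-C1 has made 22% of its change in bond order. S9-C1 and C5-N8 are about equally far along at the transition state. For the triple bonds of the left side, the structure shows C5-N7 with a bond order of 2.25 at the transition state and N8-C1 with a bond order of 2.55. The saddle point is early, and the path has a single stage.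

What happens to the charges where the sulfur meets the cyano carbon? The sulfur end shows a charge of -0.16 e on S9 at the reactant end of the path and a charge of -0.05 e on S9 at the transition state. The cyano carbon shows a charge of 0.16 e on C1 at the reactant end of the path and a charge of 0.12 e on C1 at the transition state.

What does it cost to bend each partner into shape, and what comes back once they touch? For the energies, unless the sentence names something else, read every energy as free energy (low modes after Grimme, 1 M) at ωB97X-D/def2-SVP on geometries from B3LYP-D3(BJ)/def2-SVP in the gas phase and every barrier as measured from the complex of the two partners. The electronic distortion energy of partner B at B3LYP-D3(BJ)/def2-SVP in the gas phase, 7.4 kcal/mol, is smaller than that of partner A, 15.3 kcal/mol. Set against these costs stands an electronic interaction energy of -20.8 kcal/mol between the two distorted partners at the transition state at B3LYP-D3(BJ)/def2-SVP in the gas phase.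

How high is the step, then? The calculation finds a barrier of 17.1 kcal/mol above the complex of the two partners, in free energy (low modes after Grimme, 1 M) at ωB97X-D/def2-SVP//B3LYP-D3(BJ)/def2-SVP in the gas phase.

And where does it end? The computed path closes with a -44.6 kcal/mol reaction energy between the minima at the two ends of the path, in free energy (low modes after Grimme, 1 M) at ωB97X-D/def2-SVP//B3LYP-D3(BJ)/def2-SVP in the gas phase.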